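Read the partners as drawn. The ylide `C=C/[CH:9]=[N+:3](\[CH2-:5])C` has a methyl on N3, a bare methylene end at C5 and a vinyl group on C9. The alkyne `C[C:7]#[C:1]C(F)(F)F` has a methyl on C7 and a trifluoromethyl group on C1. In the other alkyne, `C[C:7]#[C:1]SC`, a methylthio group stands on C1 and the methyl stays on C7. The reaction is drawn as `C=C/[CH:9]=[N+:3](/C)[CH2-:5].C[C:7]#[C:1]C(F)(F)F>>C=C[C@H:9]1[N:3](C)[CH2:5][C:7](C)=[C:1]1C(F)(F)F`: C9-C1 and C5-C7 form, and a ring of five atoms closes. So the one change sits directly on an atom that gains a bond.

The forecaster reasoned that the ylide would donate into the alkyne. The forecaster reasoned that the trifluoromethyl group would pull on the triple bond by induction and make the alkyne a better acceptor. It reasoned that sulfur would push lone-pair density into the triple bond and leave a poorer acceptor. The forecaster expected the trifluoromethyl member to have the lower barrier and guessed a size for the gap.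

What follows is electronic energy at ωB97M-V/def2-TZVP on geometries from B3LYP-D3(BJ)/def2-SVP in the gas phase wherever nothing else is named, with each barrier counted from the separated molecules. The blind forecast that the trifluoromethyl member would have the lower barrier holds: the barrier in electronic energy above the separated molecules at ωB97M-V/def2-TZVP//B3LYP-D3(BJ)/def2-SVP in the gas phase for the trifluoromethyl member, -1.5 kcal/mol, is lower than that for the methylthio member, 0.5 kcal/mol. Now the size of that gap. The blind forecast of 5.0 kcal/mol for the gap by which the trifluoromethyl member would lie below the other, both barriers taken in electronic energy above the separated molecules at ωB97M-V/def2-TZVP//B3LYP-D3(BJ)/def2-SVP in the gas phase, came out 3.0 kcal/mol too large. Side by side, the barrier in electronic energy above the separated molecules at ωB97M-V/def2-TZVP//B3LYP-D3(BJ)/def2-SVP in the gas phase of the methylthio member lies 2.0 kcal/mol above that of the trifluoromethyl member. A second pair of barriers comes with the same structures: the barrier in electronic energy above the separated molecules at B3LYP-D3(BJ)/def2-SVP in the gas phase for the trifluoromethyl member, -4.1 kcal/mol, is lower than that for the methylthio member, -2.0 kcal/mol.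

On to the two transition states. Charges are IAO charges and bond orders are Wiberg bond orders in the IAO basis, at B3LYP-D3(BJ)/def2-SVP. The transition state is early in both members. Start at the ylide end of the new bonds. The two members are about the same in the mean share of their change in bond order that the two forming bonds have made, the charge on C9 and the charge on C5, all at the transition state.

The alkyne end comes next. C1 carries the changed group and takes its new bond from C9. The charge on C1 at the transition state of the methylthio member, -0.28 e, is more negative than that at the transition state of the trifluoromethyl member, -0.18 e. How evenly do the two new bonds change? The synchronicity at the transition state of the trifluoromethyl member, 0.83, is larger than that at the transition state of the methylthio member, 0.73.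

The step ends at the ring products `C=C[C@@H:9]1[C:1](C(F)(F)F)=[C:7](C)[CH2:5][N:3]1C` and `C=C[C@H:9]1[C:1](SC)=[C:7](C)[CH2:5][N:3]1C`, where the triple bond between C1 and C7 has become a ring double bond and the double bond between C9 and N3 has become a single bond. The reaction energy in electronic energy between the separate, relaxed molecules of the two sides at ωB97M-V/def2-TZVP//B3LYP-D3(BJ)/def2-SVP in the gas phase for the trifluoromethyl member, -86.1 kcal/mol, is lower than that for the methylthio member, -82.6 kcal/mol.

Back at the triple bond, C7 carries the methyl in both members and takes its new bond from C5. The charge on C7 at the transition state of the trifluoromethyl member, 0.00 e, is more positive than that at the transition state of the methylthio member, -0.09 e. Does the charge on C7 at the transition state go along with the barrier here?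

In this pair the lower barrier in electronic energy above the separated molecules at ωB97M-V/def2-TZVP//B3LYP-D3(BJ)/def2-SVP in the gas phase goes with the less negative charge on C7 at the transition state.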